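Rings first, in reply to your question of how these amides turn and what the turn costs. In `c1cccc(n1)-c1[cH:1][c:6]([nH]n1)[C:4](=[O:5])[NH:2][c:3]1[n:8]cc(-c2ccc(OC)cc2)n1C`, case A, a pyridine ring bonds to a pyrazole ring, whose C6 carries the carbonyl carbon C4. N2 then links C4 to C3 of an imidazole ring, and that imidazole bears a methyl group on the nitrogen beside C3 and a methoxyphenyl ring further round. In `[c:9]1(cc(cc(C(=O)c2ccc(Cl)cc2)c1Cl)Cl)[NH:10][C:12](=[O:14])[c:11]1cc(cc(c1O)Br)Cl`, case B, a chlorophenyl ring and a benzene ring bearing chlorine share a ketone carbonyl. C9 of that benzene ring carries N10, and C12 joins N10 to C11 of another benzene ring, which holds a hydroxyl group beside C11, with bromine and chlorine further round.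

In each the step is a turn around the bond from carbon to nitrogen in an N-aryl amide. At both axes the carbonyl carbon holds an oxygen and a ring, and the nitrogen holds a hydrogen and a ring. The difference there lies in those rings: C4 sits on pyrazole and N2 on imidazole, with N8 and the methylated nitrogen flanking C3, while C12 sits on a benzene ring with a hydroxyl group beside C11, and N10 sits on a benzene ring with a chlorine on a neighbour of C9. A neural network potential named OrbMol v2 yielded both geometries and energies.

Now follow case A, watching the atoms around the axis like the hands of a clock. H2 and C3 of case A trade places: H2 is on the side of O5 in the starting form, C3 in the final form. The dihedral angle O5-C4-N2-H2 of case A moves from about -10° through 72° at the top of the barrier to about -165°. Energies are gas-phase electronic energy, measured from the first minimum. The motion crosses a saddle point 18.6 kcal/mol above the start for case A. One starting conformer of each molecule was followed. The step of case A ends 1.8 kcal/mol above its start, which leaves 16.8 kcal/mol for the reverse step of case A. At the top of the barrier H2 and C3 of case A straddle the carbonyl plane and lean toward O5. The dihedral angle O5-C4-N2-C3 of case A reads -59° at the top of the barrier, against about -175° in the starting form and about -10° in the final form. Then read the bonds around the turning atoms. In the starting form C4-N2 of case A is 1.37 Å, at the top of the barrier 1.45 Å, in the final form 1.37 Å. The angle sum at N2 of case A moves from 358° through about 340° at the top of the barrier to 355°. At the top of the barrier C4-C6 of case A comes to 1.46 Å; it is 1.48 Å in the starting form and 1.48 Å in the final form. A turn about C3-N2 of case A comes with the motion: the twist about C3-N2 (zero when flat) of case A moves from about 80° through about 40° at the top of the barrier to about 60°. The tilt about C4-C6, counted from flat, of case A goes from about 10° in the starting form to about 0° at the top of the barrier and to about 5° in the final form.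

Now case B, where the atoms to watch are H10, C9 and O14. In the starting form C9 of case B stands on the side of O14, and in the final form H10 does. The matching motion meets a 12.9 kcal/mol barrier for case B, and the second minimum of case B sits 2.8 kcal/mol above the first. OrbMol v2 was fitted to ωB97M-V in def2-TZVPD. C12-N10 of case B is 1.36 Å in the starting form, 1.44 Å at the top of the barrier and 1.37 Å in the final form. The group joined through N10-C9 of case B turns as well, and C12-C11 of case B turns as well on the way. Each molecule has one located transition state here, and others may exist. Set the two climbs side by side. Case B passes over a barrier 5.7 kcal/mol lower than that of case A. Look again at the drawings, at the methoxyphenyl ring at the end of case A and the ketone arm at the end of case B. The molecules differ in more than the groups next to the axis.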